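`[H]/N=[C:6](N)/[N:2]=[C:3](/C)[N:7](C)N`

Read from the structures as drawn, the reacting atoms of this step carry an imino group and an amino group at C6, a methyl group at C3, and a methyl group and an amino group at N7: `[H]/N=[C:6](N)/[N:2]=[C:3](/C)[N:7](C)N>>[H]/N=[C:6](\N)[N:7](C)N.C[C:3]#[N:2]`. The class of this step gathers steps that start from one molecule, drawn from a public data set and recomputed at one level, in each of which, as here, a carbon-nitrogen bond forms, two carbon-nitrogen bonds break and a carbon-nitrogen double bond becomes a triple bond. The class takes in which changing bonds share an atom and leaves out all else in a structure; in size the members go up to 9 non-hydrogen atoms. The reactant is a single open-chain molecule in which four reacting atoms stand in sequence: C6, N2, C3, N7. N2 bears only its two neighbours in that sequence, with a single bond to C6 and a double bond to C3. C3 is joined to N7 by a single bond, and N7, with three single bonds, bears no hydrogen. From this one molecule the step gives two. N7-C6 forms, between the two ends of the sequence. C6-N2 breaks, and N7-C3 breaks. C3-N2 rises to a triple bond. At the saddle point the reacting atoms form a ring of four atoms. New in the products are the bond that joins C6 to N7, in the molecule that now holds both of these atoms, and the triple bond of acetonitrile, in which C3 bears the methyl group and N2 is the terminal nitrogen. One level throughout, B3LYP-D3(BJ)/def2-SVP, gas phase, geometries and harmonic frequencies included; in this class one molecule passes through the saddle point; each barrier is taken from the minimum at the reactant end of the path. Vibrations keep half a quantum each even at absolute zero: the zero-point energy; its change on the way to the saddle point goes into the barrier. This step has an electronic barrier of 60.5 kcal/mol; with zero-point energy it stands at 58.5 kcal/mol: a correction of -2.0 kcal/mol. 36 steps of the class are counted: their median correction is -2.2 kcal/mol, and four of five run from -2.9 kcal/mol to -1.9 kcal/mol; this step's correction lies inside that range. To estimate a further step of this class, take 2.2 kcal/mol off its electronic barrier and expect to be within 0.7 kcal/mol, as for at least four in five counted steps. Here: 58.3 kcal/mol with the median correction, 58.5 kcal/mol by the calculation: 0.2 kcal/mol apart, inside the margin.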